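`COC(=O)C[N+:2](=[CH2:7])[O-:3].FC(F)C[C:5]#[CH:1]>>COC(=O)C[N:2]1[CH2:7][C:5](CC(F)F)=[CH:1][O:3]1`

`CC[N+:2](=[CH2:7])[O-:3].FC(F)C[C:5]#[CH:1]>>CC[N:2]1[CH2:7][C:5](CC(F)F)=[CH:1][O:3]1`

Each of the two reactions drawn here, read from left to right, is a 1,3-dipolar cycloaddition of a nitrone to an alkyne.

The single change between the two structures stands on N2 of the nitrone: the (methoxycarbonyl)methyl member bears a (methoxycarbonyl)methyl group there, a methylene carbon joined to a methyl ester, and the ethyl member bears an ethyl group. Each nitrone has a methylene end, C7, doubly bonded to the positively charged N2, and N2 also holds O3, which carries the negative charge. The alkyne partner is the same molecule in both reactions: a terminal alkyne whose triple bond joins C1, which bears hydrogen, to C5, which bears a difluoroethyl chain. Two bonds form, C7-C5 and O3-C1, and none of the drawn bonds breaks. C7-N2 drops to a single bond, and C5-C1, a triple bond in the alkyne, is a double bond in the product. The varied group stands on N2, which takes on no new bond partner and is directly bonded to C7 and O3, the two nitrone atoms that each gain a bond. Each product is a neutral five-membered ring of N2, C7, C5, C1 and O3, with the varied group on N2 and the difluoroethyl chain on C5.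

No structure is optimised anew in the solvent model: the geometries are the gas-phase ones; gaps of 1.0 kcal/mol or less are left uncalled; the two barriers have the same kind of zero: the separated molecules; the kind of energy and the level stay the same throughout: electronic energy, at B3LYP-D3(BJ)/def2-SVP. The (methoxycarbonyl)methyl member comes to a barrier of 3.6 kcal/mol in the gas phase, the ethyl member to one of 6.9 kcal/mol; between the two lies a gap of 3.3 kcal/mol, the (methoxycarbonyl)methyl member being the lower. In a conductor-like polarizable continuum model of acetonitrile one finds a barrier of 9.1 kcal/mol for the (methoxycarbonyl)methyl member and of 11.2 kcal/mol for the ethyl member; the (methoxycarbonyl)methyl member's is the lower by 2.1 kcal/mol. Between the gas phase and the conductor-like model of acetonitrile the two barriers move by +5.5 kcal/mol (the (methoxycarbonyl)methyl member) and +4.3 kcal/mol (the ethyl member); the gap between the two, counted as the ethyl member's barrier less the (methoxycarbonyl)methyl member's, changes from +3.3 kcal/mol to +2.1 kcal/mol, by 1.2 kcal/mol. With 266 pairs of 274 reactions of this class counted, a barrier's move has a median size of 4.0 kcal/mol, a gap's move one of 0.4 kcal/mol, and eight of ten gaps move by no more than 0.8 kcal/mol; of the 183 pairs whose gap is called in the gas phase, the order in the conductor-like model of acetonitrile is the same in 162, the reverse in 1 and too close to call in 20; the count takes in this pair too. Where a further pair of the class comes in, the gap in the gas phase stands for the gap in the conductor-like model of acetonitrile, give or take 0.8 kcal/mol in eight cases of ten; against a gap's 0.4 kcal/mol, a barrier's own median move is 4.0 kcal/mol: twice as much or more; none of these numbers says how accurate the continuum model is. Worked on this pair: a move of 1.2 kcal/mol, beyond the allowance of 0.8 kcal/mol; and the order stands: the lower barrier is the (methoxycarbonyl)methyl member's in the gas phase and in the conductor-like model of acetonitrile.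

How often such an estimate holds was counted on some computed cases of the class; for further cases it may hold less often.

Outside that comparison, on the same geometries, the more reliable ωB97M-V/def2-TZVP gives gas-phase barriers of 10.9 kcal/mol for the (methoxycarbonyl)methyl member and 12.6 kcal/mol for the ethyl member. In acetonitrile, by the same solvent shifts as above, they become 16.4 kcal/mol for the (methoxycarbonyl)methyl member and 16.9 kcal/mol for the ethyl member, so there the two barriers are too close to rank.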